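Student: Given `CC(C)(C)[C:4]#[N+:10][N-:1][C:6](C)=[C:5](C)[CH3:3]>>CC(C)(C)/[CH:4]=[N:10]/[N:1]=[C:6](/C)[C:5](C)=[CH2:3]`, which bonds have to be made and broken, and what barrier does the calculation give for this step?

Tutor: One bond forms, H3-C4, and one breaks, H3-C3. As drawn, from left to right, this step is a [1,6] shift of hydrogen from a methyl group, cis to the dipole on the far carbon of the vinyl group, to the nitrile carbon of an N-vinyl nitrile imine, giving an azine. This shift is one of two rival steps of this nitrile imine, and this calculation does not show it to beat the other, ring closure to a 4H-pyrazole. Now take the reactant atom by atom. C4 bears the tert-butyl group and is triply bonded to N10, which carries the formal positive charge. N10 is bonded to N1, which carries the formal negative charge, and N1 is bonded to the vinyl carbon C6. C6 bears a methyl group and is doubly bonded to C5. C5 bears a methyl group of its own and also C3, the methyl carbon that holds H3. The product is drawn free of formal charges, with C4 bearing the former H3 beside the tert-butyl group. N10-C4 drops to a double bond. C6-N1 rises to a double bond, C5-C6 drops to a single bond, and C3-C5 rises to a double bond, which leaves C3 as a methylene end.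

Gas phase, electronic energies, barriers from the reactant at its lowest located minimum; the geometries come from B3LYP-D3(BJ)/def2-SVP. This step's barrier is 23.0 kcal/mol at B3LYP-D3(BJ)/def2-SVP and 23.8 kcal/mol at B3LYP-D3(BJ)/def2-TZVP: it moves by +0.8 kcal/mol. Its class, 99 steps computed alike, has a median of +0.5 kcal/mol for that change, with eight of ten from +0.3 kcal/mol to +1.0 kcal/mol: this step lies inside that span. At +0.5 kcal/mol the class's median move adds little, so the allowance matters most; what carries over to a next step computed alike is the barrier at B3LYP-D3(BJ)/def2-SVP plus the class's median, with an allowance of 0.5 kcal/mol, as an estimate of the barrier at B3LYP-D3(BJ)/def2-TZVP: no fewer than eight of ten counted steps lay within the allowance. If nothing is added, this step's barrier at B3LYP-D3(BJ)/def2-SVP is 0.8 kcal/mol off the one at B3LYP-D3(BJ)/def2-TZVP; the median puts the sum at 23.5 kcal/mol, a distance of 0.3 kcal/mol: within the allowance. This step is itself among the 99 steps counted.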